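Which bonds change in the step `FC(F)(F)[C:9](=[CH2:3])[CH-:8][N+:5]#[C:2]C1CC1>>FC(F)(F)[C:9]1=[CH:8][N:5]=[C:2](C2CC2)[CH2:3]1`, where does its transition state lie, how high is its barrier and where does it end?

The trifluoromethyl group sits on C9, and the cyclopropyl group sits on C2. C9 also carries the methylene end C3 through a double bond, and C3 bears two hydrogens and no other group. C8 bears one hydrogen and the formal negative charge. It stands between C9 and N5, the atom with the formal positive charge, and N5 is triply bonded to C2. The atoms C2, N5, C8, C9 and C3 thus form an open chain, and C2 and C3 are its two ends.

As drawn, from left to right, this step is a 1,5-electrocyclisation of a C-vinyl nitrile ylide.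

The one bond drawn as new is C2-C3, and no bond is drawn as breaking. The product `FC(F)(F)[C:9]1=[CH:8][N:5]=[C:2](C2CC2)[CH2:3]1` has a five-membered ring. Three drawn changes go with the closure: C9-C3 drops to a single bond, C8-C9 rises to a double bond, and C2-N5 drops to a double bond. C8-N5 is drawn single on both sides.

In what follows, bond orders are Wiberg bond orders in the IAO basis and charges are IAO charges, at B3LYP-D3(BJ)/def2-SVP. How far apart are the two chain ends at the saddle point? The optimised structure has C2-C3 at 2.45 Å at the transition state, set against C2-C3 at 1.51 Å at the product end of the path. How far has the new bond come? It stands at a bond order of 0.32 for C2-C3 at the transition state, and C2-C3 has covered 25% of the way to its product bond order. And the bonds along the chain? Among the carbon-carbon bonds, the saddle point has a bond order of 1.53 for C9-C3 and a bond order of 1.32 for C8-C9. The two bonds to nitrogen show a bond order of 1.89 for C2-N5 and a bond order of 1.39 for C8-N5.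

What charge do the two chain ends carry on the way to the saddle point? The calculation places 0.00 e on C2 at the reactant end of the path and 0.07 e on C2 at the transition state. The methylene end has -0.31 e on C3 at the reactant end of the path and -0.32 e on C3 at the transition state.

Where between reactant and product does this structure lie, and does anything intervene on the path? The transition state is early, and the path runs in one stage.

How high is the barrier? For the energies, energies are given in electronic energy at ωB97M-V/def2-TZVP//B3LYP-D3(BJ)/def2-SVP in the gas phase and a barrier is counted from the reactant at its lowest located minimum, unless something else is named. The calculation gives a barrier of 8.8 kcal/mol in electronic energy above the reactant at its lowest located minimum at ωB97M-V/def2-TZVP//B3LYP-D3(BJ)/def2-SVP in the gas phase. What does a continuum of acetonitrile do to the barrier? At B3LYP-D3(BJ)/def2-SVP, in electronic energy, the SMD (solvation model based on density) continuum model of acetonitrile in place of the gas phase moves the barrier, counted from the reactant at its lowest located minimum, by 0.6 kcal/mol: the two values count as about the same.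

Where does the step end? It ends at the ring with a reaction energy of -51.9 kcal/mol in electronic energy between the reactant and the product, each at its lowest located minimum at ωB97M-V/def2-TZVP//B3LYP-D3(BJ)/def2-SVP in the gas phase.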